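Start with what the drawing alone can vouch for, the step `[CH:2]#[N+:4][NH-:1].CCOC(=O)[CH:3]=[C:9](C)C>>CCOC(=O)[C@@H:3]1[CH:2]=[N:4][NH:1][C:9]1(C)C`. On the left, C2 carries one hydrogen and a triple bond to N4, N4 carries the positive charge, and N1 carries one hydrogen and the negative charge. In the second molecule, C3 carries the ethyl ester group and one hydrogen, and C9 carries two methyl groups.

As drawn, from left to right, this step is a 1,3-dipolar cycloaddition of a nitrile imine to an alkene.

C2-C3 forms, N1-C9 forms, C2-N4 drops to a double bond, and C3-C9 drops to a single bond. The ring of the product holds five atoms: C3, C2, N4, N1 and C9.

What does any barrier for this step rest on? On a set of geometries, to begin with. The saddle point and the minima on both sides were optimised at B3LYP-D3(BJ)/def2-SVP in the gas phase, and every other level here is a single point on those geometries. At the saddle point the reacting atoms form a ring of five atoms. Two questions stay open. How high is the barrier at each level? And how far does each value stand from the one at the geometry's own level?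

Unless the sentence names something else, read every energy as electronic energy at B3LYP-D3(BJ)/def2-SVP in the gas phase and every barrier as measured from the separated molecules. The number to test is a 3.6 kcal/mol barrier above the separated molecules, in electronic energy at B3LYP-D3(BJ)/def2-SVP in the gas phase. Is that number tied to the basis set? A single point on the same structures yields a 6.6 kcal/mol barrier above the separated molecules, in electronic energy at B3LYP-D3(BJ)/def2-TZVP//B3LYP-D3(BJ)/def2-SVP in the gas phase. What stands beside it with another functional on the original basis set? The calculation has a 3.1 kcal/mol barrier above the separated molecules, in electronic energy at PBE0-D3(BJ)/def2-SVP//B3LYP-D3(BJ)/def2-SVP in the gas phase. A further functional comes with two basis sets, so two numbers have to be asked for. One of them is a 5.4 kcal/mol barrier above the separated molecules, in electronic energy at M06-2X/6-311+G(d,p)//B3LYP-D3(BJ)/def2-SVP in the gas phase. The other is an 8.1 kcal/mol barrier above the separated molecules, in electronic energy at M06-2X/def2-TZVP//B3LYP-D3(BJ)/def2-SVP in the gas phase. One level remains, and it brings a 9.4 kcal/mol barrier above the separated molecules, in electronic energy at ωB97X-D/def2-TZVP//B3LYP-D3(BJ)/def2-SVP in the gas phase.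

Does the energy of the whole reaction depend on the level as well? The reference here is a reaction energy of -59.2 kcal/mol between the separate, relaxed molecules of the two sides, in electronic energy at B3LYP-D3(BJ)/def2-SVP in the gas phase. Next comes a reaction energy of -52.7 kcal/mol between the separate, relaxed molecules of the two sides, in electronic energy at B3LYP-D3(BJ)/def2-TZVP//B3LYP-D3(BJ)/def2-SVP in the gas phase. The third value is a reaction energy of -68.1 kcal/mol between the separate, relaxed molecules of the two sides, in electronic energy at PBE0-D3(BJ)/def2-SVP//B3LYP-D3(BJ)/def2-SVP in the gas phase. Then stands a reaction energy of -66.0 kcal/mol between the separate, relaxed molecules of the two sides, in electronic energy at M06-2X/6-311+G(d,p)//B3LYP-D3(BJ)/def2-SVP in the gas phase. After it comes a reaction energy of -62.3 kcal/mol between the separate, relaxed molecules of the two sides, in electronic energy at M06-2X/def2-TZVP//B3LYP-D3(BJ)/def2-SVP in the gas phase. The series closes with a reaction energy of -62.6 kcal/mol between the separate, relaxed molecules of the two sides, in electronic energy at ωB97X-D/def2-TZVP//B3LYP-D3(BJ)/def2-SVP in the gas phase.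

Now the barriers once more, each against the geometry's own level and in the same order. How wide is the gap for the change of basis set?

In electronic energy in the gas phase, the change from B3LYP-D3(BJ)/def2-SVP to B3LYP-D3(BJ)/def2-TZVP//B3LYP-D3(BJ)/def2-SVP raises the barrier, counted from the separated molecules, by 3.0 kcal/mol. And for the change of functional on the original basis set? In electronic energy in the gas phase, the change from B3LYP-D3(BJ)/def2-SVP to PBE0-D3(BJ)/def2-SVP//B3LYP-D3(BJ)/def2-SVP moves the barrier, counted from the separated molecules, by 0.5 kcal/mol: the two values count as about the same. What of the two single points that share a functional? In electronic energy in the gas phase, the change from B3LYP-D3(BJ)/def2-SVP to M06-2X/6-311+G(d,p)//B3LYP-D3(BJ)/def2-SVP raises the barrier, counted from the separated molecules, by 1.8 kcal/mol. For the second of them, in electronic energy in the gas phase, the change from B3LYP-D3(BJ)/def2-SVP to M06-2X/def2-TZVP//B3LYP-D3(BJ)/def2-SVP raises the barrier, counted from the separated molecules, by 4.5 kcal/mol. How wide is the gap for the level that remains? In electronic energy in the gas phase, the change from B3LYP-D3(BJ)/def2-SVP to ωB97X-D/def2-TZVP//B3LYP-D3(BJ)/def2-SVP raises the barrier, counted from the separated molecules, by 5.8 kcal/mol.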